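What do the structures commit us to before any number enters? The step as drawn is `C/[N+:3]([O-:7])=[CH:9]/c1cccs1.NC(=O)[CH:4]=[CH2:2]>>C[N:3]1[O:7][C@@H:4](C(N)=O)[CH2:2][C@H:9]1c1cccs1`. On the left, the positively charged N3 carries a methyl group, the negatively charged O7 and a double bond to C9. C9 carries the thiophene ring, attached through the ring carbon next to sulfur. In the other partner the carbamoyl group sits on C4, and C2 is the unsubstituted methylene end of the double bond. On the right, C9-C2 and O7-C4 are new bonds, while C9-N3 drops to a single bond and C2-C4 drops to a single bond. A five-membered ring closes that holds N3, O7, C4, C2 and C9, with the thiophene ring still on C9 and the carbamoyl group still on C4. The step drawn here, read from left to right, is a 1,3-dipolar cycloaddition of a nitrone to an alkene.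

What has to be known before a barrier for this step means anything? To begin with, where its geometry comes from: the saddle point and the minima on both sides were optimised at B3LYP-D3(BJ)/def2-SVP, and every other level here is a single point on those geometries. The transition state found there is exo, with the amide carbonyl group s-cis to the reacting C2-C4 double bond. Two questions stay open. How high is the barrier at each level, and what is the reaction energy at each? And which way, and by how much, does each single-point value lie from that of the geometry's own level?

One convention comes before any energy: unless the sentence names something else, read every energy as electronic energy at B3LYP-D3(BJ)/def2-SVP in the gas phase and every barrier as measured from the complex of the two partners. The step faces a barrier of 21.3 kcal/mol above the complex of the two partners, in electronic energy at B3LYP-D3(BJ)/def2-SVP in the gas phase. The same saddle point and complex, taken through the first single-point level, give a barrier of 23.9 kcal/mol above the complex of the two partners, in electronic energy at M06-2X/def2-TZVP//B3LYP-D3(BJ)/def2-SVP in the gas phase. The second single-point level returns a barrier of 21.7 kcal/mol above the complex of the two partners, in electronic energy at PBE0-D3(BJ)/def2-TZVP//B3LYP-D3(BJ)/def2-SVP in the gas phase.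

The other end of the path needs the same check. The calculation gives a reaction energy of -13.8 kcal/mol between the minima at the two ends of the path, in electronic energy at B3LYP-D3(BJ)/def2-SVP in the gas phase. The first single-point level yields a reaction energy of -20.4 kcal/mol between the minima at the two ends of the path, in electronic energy at M06-2X/def2-TZVP//B3LYP-D3(BJ)/def2-SVP in the gas phase. The second yields a reaction energy of -18.3 kcal/mol between the minima at the two ends of the path, in electronic energy at PBE0-D3(BJ)/def2-TZVP//B3LYP-D3(BJ)/def2-SVP in the gas phase.

Now the differences for the barrier, each taken against the geometry's own level and in the same sequence. Going from B3LYP-D3(BJ)/def2-SVP to M06-2X/def2-TZVP//B3LYP-D3(BJ)/def2-SVP, in electronic energy in the gas phase, raises the barrier, counted from the complex of the two partners, by 2.6 kcal/mol. And what of the remaining level? Going from B3LYP-D3(BJ)/def2-SVP to PBE0-D3(BJ)/def2-TZVP//B3LYP-D3(BJ)/def2-SVP, in electronic energy in the gas phase, moves the barrier, counted from the complex of the two partners, by 0.4 kcal/mol: the two values count as about the same.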